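`c1ccc(C[C@H:1]([C:4]#[CH:3])[O:2][CH:6]=[CH2:8])cc1`

C8-C3 is the new bond in this reaction: `c1ccc(C[C@H:1]([C:4]#[CH:3])[O:2][CH:6]=[CH2:8])cc1>>c1ccc(C[CH:1]=[C:4]=[CH:3][CH2:8][CH:6]=[O:2])cc1`. O2-C1 breaks. As drawn, from left to right, this step is a propargyl Claisen-type [3,3]-sigmatropic rearrangement to an allene. The reactant is an ether with two different carbon arms on O2. One arm is the vinyl group: C6 is bonded to O2, bears one hydrogen and is double-bonded to C8, a terminal methylene carbon. The other arm starts at C1, a stereocentre as drawn, which bears one hydrogen, a benzyl group and the alkyne carbon C4. C4 is triple-bonded to C3, and C3 bears the terminal alkyne hydrogen. The two carbons that have to join are the outer ends of these arms: C8 on the vinyl side, C3 on the alkyne side. At the saddle point the reacting atoms C1, O2, C6, C8, C3 and C4 form a ring of six atoms. Four other bonds change their order in the same step. C8-C6 drops to a single bond and C6-O2 rises to a double bond. C4-C3 goes from a triple to a double bond, and C1-C4 rises to a double bond. The phenyl ring and the methylene carbon that links it to C1 appear in none of these changes, and the product is drawn with no stereo mark. What is new in the product is an aldehyde and an allene. C6 now bears the carbonyl oxygen O2 and is joined through C8 to C3, while C1, C4 and C3 make up the allene, with the benzyl group on C1 and the new C8 link on C3. Barriers from the reactant at its lowest located minimum, in electronic energy, in the gas phase, on geometries optimised at B3LYP-D3(BJ)/def2-SVP. The barrier of this step: 31.1 kcal/mol at M06-2X/def2-TZVP; 29.9 kcal/mol at ωB97M-V/def2-TZVP; the move, -1.2 kcal/mol. The class's own record, 112 steps computed alike: a median move of -1.2 kcal/mol, eight of ten from -1.8 kcal/mol to -0.9 kcal/mol: this step lies inside that span. The barrier at M06-2X/def2-TZVP with the class's median added came within 0.6 kcal/mol of the barrier at ωB97M-V/def2-TZVP in eight of ten or more of these steps: allow for as much on a next step of the class. For this step the sum is 29.9 kcal/mol and the barrier at ωB97M-V/def2-TZVP 29.9 kcal/mol: 0.0 kcal/mol apart, within the allowance.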